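Let us begin with what the forecaster could see, and what it could not. It saw the two structures, the bonds that change, the level and the medium. It saw no number from the calculation. For now you sit in the same seat.

Here is the step as drawn: `C[c:1]1[n:9][n:6][cH:3][n:7][n:10]1.CN(C)/[CH:4]=[CH:11]/C=O>>CN(C)[C@@H:4]1[C@H:3]2[N:6]=[N:9][C@:1](C)([N:10]=[N:7]2)[C@H:11]1C=O`. The step drawn here, read from left to right, is a Diels-Alder reaction of an azine with an alkene. Partner A is `C[c:1]1[n:9][n:6][cH:3][n:7][n:10]1`, which bears C1, C3, N6, N7, N9 and N10, and partner B is `CN(C)/[CH:4]=[CH:11]/C=O`, which bears C4 and C11.

Read the drawing with me. Partner A is a ring of six atoms, four of them nitrogen. C1 carries the methyl group and C3 a hydrogen. In partner B, C4 carries the dimethylamino group and C11 the aldehyde group, and the two are joined by a double bond. Two bonds form, C1-C11 and C3-C4. The product keeps all six ring atoms and has a bridge of C4 and C11 across C1 and C3. C11-C4 drops to a single bond. So do C1-N9, C1-N10, N6-C3 and N7-C3, while N9-N6 and N10-N7 each rise to a double bond.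

What did the forecaster make of this? The forecaster reasoned that the four nitrogens made the ring electron-poor. It reasoned, mistakenly, that the dimethylamino group pushed electron density onto C4 and that the aldehyde group pulled density from C11; in fact both groups make C11 the nucleophilic end and C4 the electrophilic one. The forecaster thought that C3 was the more electrophilic ring carbon and that the methyl group shielded C1. From its mistaken picture of the alkene, the forecaster reasoned that both polarizations pointed the same way, so that contact between C4 and C3 should come first and C1-C11 should lag. The forecaster expected C3-C4 to be partly made at the transition state and C1-C11 to be still a long contact. It expected charge transfer between such complementary partners to lower the barrier. It also expected the loss of translational and rotational freedom to add an entropic cost. The forecaster concluded that one bond would be barely begun and the other only partly made, so the transition state should lie early on the path.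

Now to the calculation, and to its ground rules: the level is ωB97M-V/def2-TZVP//B3LYP-D3(BJ)/def2-SVP in the gas phase and the energies are given in free energy (low modes after Grimme, 1 atm), unless something else is named; a barrier is counted from the separated molecules. For the bonds, bond orders are Wiberg bond orders in the IAO basis and charges are IAO charges, at B3LYP-D3(BJ)/def2-SVP.

How high is the climb? The calculation gives a barrier in free energy (low modes after Grimme, 1 atm) above the separated molecules at ωB97M-V/def2-TZVP//B3LYP-D3(BJ)/def2-SVP in the gas phase that comes to 33.5 kcal/mol. The blind forecast of 17.0 kcal/mol for the barrier in free energy (low modes after Grimme, 1 atm) above the separated molecules at ωB97M-V/def2-TZVP//B3LYP-D3(BJ)/def2-SVP in the gas phase came out 16.5 kcal/mol too low.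

And where does the step end? The two sides are separated by a reaction energy in free energy (low modes after Grimme, 1 atm) between the separate, relaxed molecules of the two sides at ωB97M-V/def2-TZVP//B3LYP-D3(BJ)/def2-SVP in the gas phase that comes to 10.1 kcal/mol.

What do the frontier orbitals of the separate molecules look like? Partner A has the HOMO of partner A at -6.5 eV at B3LYP-D3(BJ)/def2-SVP and the LUMO of partner A at -3.0 eV at B3LYP-D3(BJ)/def2-SVP. Partner B has the HOMO of partner B at -5.9 eV at B3LYP-D3(BJ)/def2-SVP and the LUMO of partner B at -0.7 eV at B3LYP-D3(BJ)/def2-SVP. The gap from the HOMO of partner A to the LUMO of partner B at B3LYP-D3(BJ)/def2-SVP, 5.8 eV, is larger than the gap from the HOMO of partner B to the LUMO of partner A at B3LYP-D3(BJ)/def2-SVP, 2.9 eV.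

Now look at the saddle point itself. The optimised structure has a C1-C11 distance of 1.84 Å at the transition state. The forecast of 2.95 Å for C1-C11 came out 1.11 Å too long. It also has a C3-C4 distance of 2.37 Å. The forecast of 2.05 Å for C3-C4 came out 0.32 Å too short. For scale, you can set beside these a C1-C11 distance of 1.57 Å at the product end of the path and a C3-C4 distance of 1.60 Å.

What about the molecules as wholes? At that point partner A has taken up 0.33 e of charge at the transition state, and partner B has given up 0.33 e of charge at the transition state.

Next, the ring of partner A. The two nitrogen-nitrogen bonds stand at N10-N7 with a bond order of 1.60 at the transition state and N9-N6 with a bond order of 1.62. The ring bonds at one carbon show C1-N10 with a bond order of 1.11 and C1-N9 with a bond order of 1.09. Those at the other carbon show N7-C3 with a bond order of 1.26 and N6-C3 with a bond order of 1.27. Partner B contributes C11-C4 with a bond order of 1.21.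

How far have the new bonds come? You find C1-C11 with a bond order of 0.59 and C3-C4 with a bond order of 0.22. C1-C11 has covered 64% of the way to its product bond order, and C3-C4 has covered 25% of the way to its product bond order. C1-C11 is further along than C3-C4 at the transition state, and along the path C1-C11 changes before C3-C4. The forecast that C3-C4 would come first and C1-C11 would lag does not hold. The two forming bonds have made 45% of their change in bond order on average at the transition state, with a synchronicity of 0.57 at the transition state.

And the path as a whole? The path has a single stage.

Where on that path does the transition state stand? The blind forecast that the transition state would be early does not hold: this is a central transition state.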